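Here is the step on the board: `[CH:5](=[O:10])c1c(noc1C)-c1ccc(cc1)Cl.[C@@H]1(C([OH:4])=O)CCC[N:1]1[C:3]1=[CH:2]COCC1>>Cc1c(c(no1)-c1ccc(cc1)Cl)[C@@H:5]([C@H:2]1/[C:3](=[N+:1]2\CCC[C@H]2C([O-:4])=O)CCOC1)[OH:10]`

The substrate is built on a five-membered ring with one oxygen and one nitrogen in it, and that ring carries a methyl group and a chlorophenyl group. Between those two groups stands the aldehyde, with C5 double-bonded to O10. The pyranone proline enamine has a six-membered ring with one oxygen in it and a five-membered proline ring. C2 and C3 share a double bond, C2 bears one hydrogen and a methylene group, and C3 bears N1, the proline nitrogen. On the carbon next to N1 stands the carboxylic acid, with H4 on O4.

Comparing the two sides of the arrow, we see that C5-C2 forms, O10-H4 forms and H4-O4 breaks. C3-C2 falls to a single bond, N1-C3 becomes double and C5-O10 turns into a single bond. The product has a hydroxyl group on C5, a formal plus charge on N1 and a formal minus charge on O4.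

What happens here is an addition of a proline enamine to an aldehyde.

How high is the barrier of this one saddle point? What becomes of that number when we change the kind of energy, and what becomes of it when we change the zero?

For all that comes next, numbers mean gas-phase electronic energy, measured from the separated molecules, except where stated. The coordinates and energies come from a neural network potential named OrbMol v2.

In the calculation this step has a barrier that comes to 2.4 kcal/mol in electronic energy above the separate molecules. The path started from a single initial conformer.

Now we turn to the next kind of energy. The treatment of low modes after Grimme gives each vibration an entropy between that of a harmonic oscillator and that of a free rotor, the softer vibrations lying closer to the rotor, while zero-point energy and enthalpy stay harmonic. The same saddle point then carries a barrier that comes to 18.2 kcal/mol in free energy (low modes treated after Grimme, 298 K, 1 atm) above the separate molecules. Seen as a shift, free energy in place of electronic energy raises the barrier counted from the separate molecules by 15.8 kcal/mol.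

Now the zero. The two molecules can stand apart, or they can stand together as a pair, and we can begin the count from either.

Here the computation gives a barrier that comes to 14.0 kcal/mol in electronic energy above the two partners' complex. From the partners' complex the electronic barrier is 11.6 kcal/mol higher than from the separate molecules. Beside it we write a barrier that comes to 15.3 kcal/mol in free energy above the complex of both partners.

The step has a reaction energy that comes to -0.5 kcal/mol in electronic energy between the path's two minima (counted from the reactants' complex, not from the separated molecules). The potential was fitted to ωB97M-V/def2-TZVPD. A fit to DFT on like steps lowered the energy of the saddle point by three tenths of a kcal/mol. Zero-point energy is not part of the electronic energies, while a hydrogen moves in this step.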